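The bonds to be made and broken in this step are read from the labelled reaction: `c1ccc([C:10]([CH:9]=[C:8]=[O:3])=[O:7])cc1.CCC[CH:2]=[O:6]>>CCC[C@H:2]1[O:7][C:10](c2ccccc2)=[CH:9][C:8](=[O:3])[O:6]1`. The step drawn here, read from left to right, is a [4+2] cycloaddition of an alpha-oxoketene with a carbonyl compound to a 1,3-dioxin-4-one. Two bonds have to be made, O7-C2 and C8-O6. No pair of joined atoms is separated: every other change is a change of bond order between atoms that stay bonded. The alpha-oxoketene `[O:3]=[C:8]=[CH:9][C:10](=[O:7])c1ccccc1` supplies a chain of four atoms: the ketone oxygen O7, the ketone carbon C10, which carries a phenyl group, the ketene carbon C9, which carries one hydrogen, and the central ketene carbon C8. C8 also bears O3, and the bond O3-C8 is drawn double on both sides of the arrow. The aldehyde `CCC[CH:2]=[O:6]` supplies two atoms: the carbonyl carbon C2, which carries a propyl group and one hydrogen, and the carbonyl oxygen O6. Neither the phenyl group nor the propyl group holds a bond that changes. Within the chain, O7-C10 drops to a single bond, C9-C8 drops to a single bond, and C10-C9 rises to a double bond. In the aldehyde, C2-O6 drops to a single bond. The product `CCC[C@@H:2]1[O:6][C:8](=[O:3])[CH:9]=[C:10](c2ccccc2)[O:7]1` holds a new six-membered ring of O7, C2, O6, C8, C9 and C10. In this ring C2 now bears two oxygens, O6 and O7, and is drawn as a stereocentre; C8 is now the carbon of an ester group; C10 now bears O7, the phenyl group and the double bond to C9. On geometries from B3LYP-D3(BJ)/def2-SVP throughout: electronic energies in the gas phase, with barriers from the complex of the two partners. From the separated molecules this step's barrier at M06-2X/def2-TZVP reads 4.0 kcal/mol; they first bind to a complex 6.4 kcal/mol below them, and from that complex the barriers here are counted. From M06-2X/def2-TZVP to ωB97M-V/def2-TZVP this step's barrier goes from 10.4 kcal/mol to 9.3 kcal/mol: by -1.1 kcal/mol. Of its class 248 steps are computed alike: for them that move has a median of -1.1 kcal/mol, and eight of ten lie between -1.5 kcal/mol and -0.7 kcal/mol: this step lies inside that span. For a next step of this class computed alike: add the class's median to the barrier at M06-2X/def2-TZVP and allow for 0.4 kcal/mol: in eight of ten or more of these steps the sum lay that near the barrier at ωB97M-V/def2-TZVP. On this step itself 10.4 kcal/mol with the median added gives 9.3 kcal/mol, 0.0 kcal/mol from the 9.3 kcal/mol at ωB97M-V/def2-TZVP: within that allowance; taken as it is, the barrier at M06-2X/def2-TZVP misses that at ωB97M-V/def2-TZVP by 1.1 kcal/mol; this step is one of the 248 steps counted.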